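Which bonds have to be made and broken, and between which labelled atoms, in `O=[C:2]1C2(O)C[O:7][CH:5](C2)[CH2:4]1>>O=[C:2]1C(O)(C[CH:5]=[CH2:4])C[O:7]1`? Sorted by what happens to the bonds, this step stands with steps that start from one molecule, from two public data sets, recomputed alike, in which likewise a carbon-oxygen bond forms, a carbon-carbon bond breaks, a carbon-oxygen bond breaks and a carbon-carbon single bond becomes a double bond. The class takes in which changing bonds share an atom and leaves out all else in a structure; in size the members go up to 10 non-hydrogen atoms. Read the labels and you have your answer: C2-O7 forms, C4-C2 breaks, C5-O7 breaks, and C5-C4 rises to a double bond. What does the reactant look like? It is a bridged bicycle of seven skeleton atoms, six carbons and one oxygen, carrying a ketone and an ether. C2 is the carbonyl carbon, joined to C4 and to a quaternary carbon that bears a hydroxyl group. That quaternary carbon is one bridgehead. C5 is the other, a methine joined to C4, to O7 and to a methylene that runs back to the quaternary carbon. C4 is a methylene between C2 and C5. O7 is the ether oxygen, bonded to C5 and to a second methylene on the quaternary carbon. And the product? You now have a four-membered ring ester, in which C2 bears O7 beside its carbonyl oxygen. The quaternary carbon now carries an allyl chain, whose terminal double bond is C5-C4, with C4 as a methylene end. Electronic energies in the gas phase, barriers from the minimum at the reactant end of the path; both levels on geometries from B3LYP-D3(BJ)/def2-SVP. At B3LYP-D3(BJ)/def2-SVP this step's barrier is 73.9 kcal/mol, at ωB97M-V/def2-TZVP 77.6 kcal/mol: a move by +3.7 kcal/mol. Among the 343 steps of its class computed alike the median move is +3.6 kcal/mol; between +0.9 kcal/mol and +6.6 kcal/mol lie eight of ten: this step lies inside that span. Add the class's median to a barrier at B3LYP-D3(BJ)/def2-SVP: in eight of ten or more of these steps the sum lay within 3.0 kcal/mol of the barrier at ωB97M-V/def2-TZVP; on a next step of the class allow for as much. If nothing is added, this step's barrier at B3LYP-D3(BJ)/def2-SVP is 3.7 kcal/mol off the one at ωB97M-V/def2-TZVP; adding the median gives 77.5 kcal/mol and leaves 0.1 kcal/mol: within the allowance. The 343 steps counted include this step.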